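Two bonds form and two break in `C[C:6](C)([O:1]N)[C@@H:2](C)[C:4](=O)O>>C[C:6](C)([C:4](=O)O)[C@H:2](C)[O:1]N`: C6-C4 and C2-O1 are new, while C2-C4 and C6-O1 are lost. C6 carries two methyl groups and O1, and O1 in turn carries the nitrogen. C2 carries a methyl group, a hydrogen and C4, the carbon of the carboxylic acid group. C2 and C6 stay bonded to each other on both sides of the arrow, so the oxygen and the carboxylic acid group exchange their carbons.

Three questions are open. Do the two groups travel in a single event, or does one depart before the other arrives? How far has each of the four bonds come at the saddle point? And how high is that saddle point?

At the transition state the reacting atoms C6, C4, C2 and O1 form a ring of four atoms, and the optimised structure has C6-C4 at 2.31 Å and C2-O1 at 2.09 Å and C2-C4 at 2.23 Å and C6-O1 at 2.20 Å at the transition state. For comparison, the reactant end of the path has a C2-C4 distance of 1.52 Å at the reactant end of the path and a C6-O1 distance of 1.44 Å. The product end has a C6-C4 distance of 1.53 Å at the product end of the path and a C2-O1 distance of 1.42 Å.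

Bond orders are Wiberg bond orders in the IAO basis and charges are IAO charges. Of the two breaking bonds, C2-C4 has covered 74% of the way to its product bond order at the transition state, and C6-O1 has covered 81% of the way to its product bond order. Of the two forming bonds, C6-C4 has covered 22% of the way to its product bond order, and C2-O1 has covered 25% of the way to its product bond order. As for the sequence, along the path C6-C4 lags behind C2-C4, and along the path C2-O1 lags behind C6-O1.

Where does this point lie between reactant and product? The four forming and breaking bonds have made 50% of their change in bond order on average at the transition state, and the saddle point is central. In the calculation, along the path the bonds change in one stage, with a synchronicity of 0.64 at the transition state.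

What of the charge on the two atoms in transit? O1 carries -0.34 e on O1 at the reactant end of the path against -0.52 e on O1 at the transition state. C4 carries 0.52 e on C4 at the reactant end of the path against 0.33 e on C4 at the transition state.

Now the energy. The level is B3LYP-D3(BJ)/def2-SVP in the gas phase and the energies are given in electronic energy, unless something else is named; a barrier is counted from the minimum at the reactant end of the path. The climb to this saddle point comes out as a barrier in electronic energy above the minimum at the reactant end of the path at B3LYP-D3(BJ)/def2-SVP in the gas phase that comes to 92.2 kcal/mol. The step closes with a reaction energy of 1.2 kcal/mol in electronic energy between the minima at the two ends of the path at B3LYP-D3(BJ)/def2-SVP in the gas phase. For steps much like this one the more reliable ωB97M-V/def2-TZVP puts the barrier about 8 kcal/mol higher than B3LYP-D3(BJ)/def2-SVP does, which would make it about 100 kcal/mol for this step.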